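The case under discussion is drawn as `C/[CH:1]=[CH:8]/[CH:6]=[CH:5]/C.FC(F)[CH:2]=[O:7]>>C[C@@H:1]1[CH:8]=[CH:6][C@H:5](C)[O:7][C@@H:2]1C(F)F`. In the diene `C/[CH:1]=[CH:8]/[CH:6]=[CH:5]/C`, each terminal carbon, C1 and C5, bears one methyl group, and the inner carbons C8 and C6 bear hydrogen alone. Both of its double bonds are drawn trans. In the aldehyde `FC(F)[CH:2]=[O:7]`, the carbonyl carbon C2 bears one hydrogen and a difluoromethyl group, and O7 is the carbonyl oxygen. Two bonds form, C1-C2 and C5-O7, and a six-membered ring closes with the atoms in the order C1, C8, C6, C5, O7, C2. C8-C6 rises to a double bond. C1-C8, C6-C5 and C2-O7 each drop to a single bond. The methyl-bearing C1 thus comes to stand next to the carbon with the difluoromethyl group, and the second methyl-bearing carbon, C5, comes to stand next to the ring oxygen.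

The fork lies in the arrangement and involves no difference in the bonds. Both paths start from the same two molecules and make the same two bonds, and they go by the names endo and exo, with difluoromethyl as the reference group. The endo path leads to `C[C@@H:1]1[CH:8]=[CH:6][C@H:5](C)[O:7][C@@H:2]1C(F)F` and the exo path to `C[C@@H:1]1[CH:8]=[CH:6][C@H:5](C)[O:7][C@H:2]1C(F)F`. As drawn, these two products differ in configuration at C2 alone.

From the structures, the forecaster reasoned that the difluoromethyl group would offer no pi system to the diene. The forecaster thought that the contest would come down to repulsion set against attractive dispersion and electrostatics. On the endo path it expected attractive contacts between the polar group and the diene. On the exo path the group would meet the C1 methyl group in a contact with no compensating attraction. The forecaster judged that neither effect would be large for a group this small. The forecaster expected that the endo path would have the lower barrier, and it guessed a figure for the gap.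

For the energies, here the level is ωB97M-V/def2-TZVP//B3LYP-D3(BJ)/def2-SVP in the gas phase, energies are told in electronic energy and a barrier is measured from the separated molecules, save where something else is named. The blind forecast that the endo path would have the lower barrier holds: the barrier in electronic energy above the separated molecules at ωB97M-V/def2-TZVP//B3LYP-D3(BJ)/def2-SVP in the gas phase on the endo path, 16.8 kcal/mol, is lower than that on the exo path, 18.8 kcal/mol. As for the size of the gap, the blind forecast of 1.2 kcal/mol for the gap by which the endo path would lie below the other, both barriers taken in electronic energy above the separated molecules at ωB97M-V/def2-TZVP//B3LYP-D3(BJ)/def2-SVP in the gas phase, came out 0.8 kcal/mol too small, which counts as a hit. In the calculation, the barrier in electronic energy above the separated molecules at ωB97M-V/def2-TZVP//B3LYP-D3(BJ)/def2-SVP in the gas phase of the exo path lies 2.0 kcal/mol above that of the endo path. The endo path is favoured over the exo path, of the paths computed.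

Next come the two transition states, and in each the same six atoms form the ring. For the bonds, bond orders are Wiberg bond orders in the IAO basis, at B3LYP-D3(BJ)/def2-SVP. The two paths are about the same in the C5-O7 distance, the share of its change in bond order that C1-C2 has made and the share of its change in bond order that C5-O7 has made, all at the transition state. The endo path has C1-C2 at 2.03 Å and C5-O7 at 2.07 Å at the endo transition state. The exo path has C1-C2 at 2.09 Å and C5-O7 at 2.06 Å at the exo transition state. Set side by side, C1-C2 at the exo transition state, 2.09 Å, is longer than that bond at the endo transition state, 2.03 Å.

Does the C1-C2 distance at the transition state go along with the barrier?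

In this pair the lower barrier in electronic energy above the separated molecules at ωB97M-V/def2-TZVP//B3LYP-D3(BJ)/def2-SVP in the gas phase goes with the shorter C1-C2 distance at the transition state.

Now the products of the two paths. The reaction energy in electronic energy between the separate, relaxed molecules of the two sides at ωB97M-V/def2-TZVP//B3LYP-D3(BJ)/def2-SVP in the gas phase on the exo path, -32.5 kcal/mol, is higher than that on the endo path, -33.8 kcal/mol. One further comparison remains, on the barriers. The barrier in electronic energy above the separated molecules at B3LYP-D3(BJ)/def2-SVP in the gas phase on the endo path, 11.1 kcal/mol, and that on the exo path, 11.2 kcal/mol, are about the same.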